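In `CC(C)[C:5]#[N+:6][CH-:10][C:9](C)=[C:3](C)[CH3:7]>>CC(C)/[CH:5]=[N:6]/[CH:10]=[C:9](/C)[C:3](C)=[CH2:7]`, H7-C5 has to form and H7-C7 has to break. I start with where H7 sits. It is on C7, a methyl carbon attached to C3. Its destination is C5, the nitrile carbon, which carries the isopropyl group and a triple bond to N6. N6 bears the positive charge and C10 bears the negative one. I walk the chain between the two ends: C5, N6, C10, C9, C3, C7. That makes six atoms. In the drawn product, C7-C3 rises to a double bond, C9-C10 rises to a double bond, C3-C9 drops to a single bond and C5-N6 drops to a double bond. The drawn product carries no formal charges.

The step drawn here, read from left to right, is a [1,6] shift of hydrogen from a methyl group, cis to the dipole on the far carbon of the vinyl group, to the nitrile carbon of a C-vinyl nitrile ylide, giving a 2-azatriene.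

Three things are open. How high is the saddle point of this step? How much energy separates the two ends? How far do those numbers differ from level to level?

I pin down the structures now. The saddle point and the minima on both sides were optimised at B3LYP-D3(BJ)/def2-SVP, and I treat each other level below as a single point on those geometries. The level is B3LYP-D3(BJ)/def2-SVP in the gas phase, the energies are given in electronic energy and a barrier is counted from the reactant at its lowest located minimum, unless something else is named.

I begin with the geometries' own level. Here the calculation gives a barrier of 12.2 kcal/mol in electronic energy above the reactant at its lowest located minimum at B3LYP-D3(BJ)/def2-SVP in the gas phase. For the two ends of the step, I write down a reaction energy that comes to -23.3 kcal/mol in electronic energy between the reactant and the product, each at its lowest located minimum at B3LYP-D3(BJ)/def2-SVP in the gas phase. That is my reference pair. Now I take the other levels one at a time.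

I go to M06-2X/6-31G(d). On those geometries it yields a barrier of 13.9 kcal/mol in electronic energy above the reactant at its lowest located minimum at M06-2X/6-31G(d)//B3LYP-D3(BJ)/def2-SVP in the gas phase. Beside that barrier stands a reaction energy that comes to -27.2 kcal/mol in electronic energy between the reactant and the product, each at its lowest located minimum at M06-2X/6-31G(d)//B3LYP-D3(BJ)/def2-SVP in the gas phase. Going from B3LYP-D3(BJ)/def2-SVP to M06-2X/6-31G(d)//B3LYP-D3(BJ)/def2-SVP, in electronic energy in the gas phase, raises the barrier, counted from the reactant at its lowest located minimum, by 1.7 kcal/mol.

Next is PBE0-D3(BJ)/def2-TZVP. I note a barrier of 11.8 kcal/mol in electronic energy above the reactant at its lowest located minimum at PBE0-D3(BJ)/def2-TZVP//B3LYP-D3(BJ)/def2-SVP in the gas phase. The two ends now give a reaction energy that comes to -23.8 kcal/mol in electronic energy between the reactant and the product, each at its lowest located minimum at PBE0-D3(BJ)/def2-TZVP//B3LYP-D3(BJ)/def2-SVP in the gas phase. Going from B3LYP-D3(BJ)/def2-SVP to PBE0-D3(BJ)/def2-TZVP//B3LYP-D3(BJ)/def2-SVP, in electronic energy in the gas phase, moves the barrier, counted from the reactant at its lowest located minimum, by 0.4 kcal/mol: the two values count as about the same.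

One level remains, ωB97X-D/6-311+G(d,p). The single points come out with a barrier of 13.0 kcal/mol in electronic energy above the reactant at its lowest located minimum at ωB97X-D/6-311+G(d,p)//B3LYP-D3(BJ)/def2-SVP in the gas phase. For the step as a whole, I have a reaction energy that comes to -26.0 kcal/mol in electronic energy between the reactant and the product, each at its lowest located minimum at ωB97X-D/6-311+G(d,p)//B3LYP-D3(BJ)/def2-SVP in the gas phase. Going from B3LYP-D3(BJ)/def2-SVP to ωB97X-D/6-311+G(d,p)//B3LYP-D3(BJ)/def2-SVP, in electronic energy in the gas phase, moves the barrier, counted from the reactant at its lowest located minimum, by 0.8 kcal/mol: the two values count as about the same.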